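`C1C[C:9](=[O+:7][O-:1])C1.COCCC[SH:2]`

Study notes, one step, read off the drawing before touching any numbers. One molecule is a four-membered carbon ring. Its ring carbon C9 has no hydrogen, has two ring methylene groups as neighbours and carries a double bond to O7. O7 bears the formal positive charge and is bonded to O1, the end oxygen, which bears the formal negative charge. The other molecule is a chain of three methylene groups with a methoxy group at one end. At the opposite end sits S2, which holds H2. Drawn out, the whole thing is `C1C[C:9](=[O+:7][O-:1])C1.COCCC[SH:2]>>COCCC[S:2][C:9]1([O:7][OH:1])CCC1`.

The step drawn here, read from left to right, is an addition of the S-H bond of a single thiol molecule across a carbonyl oxide, computed in the gas phase. Partner A is `[O-:1][O+:7]=[C:9]1CCC1`, which bears O1, O7 and C9, and partner B is `COCCC[SH:2]`, which bears S2 and H2.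

So what has to change? C9-S2 forms. O1-H2 forms. S2-H2 breaks. C9-O7 drops to a single bond. In the product, O7 and O1 carry no formal charge, C9 bears S2 and O1 bears H2, which means H2 has to travel from S2 to O1 in the same step. A convention for these notes: charges are IAO charges and bond orders are Wiberg bond orders in the IAO basis, at B3LYP-D3(BJ)/def2-SVP.

Open questions. Does all of this happen in one stage or in two? How long are the three bonds at the saddle point, and how far has each one come there? Which partner gives electrons to which? How high is the barrier, and where does the step end?

Lengths now, beginning with the bond that breaks: the path opens with S2-H2 at 1.38 Å at the reactant end of the path. The saddle point has C9-S2 at 2.79 Å and O1-H2 at 1.44 Å and S2-H2 at 1.49 Å at the transition state. The path closes with C9-S2 at 1.86 Å at the product end of the path and O1-H2 at 0.98 Å.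

On to bond orders, where the saddle point has a C9-S2 bond order of 0.20 at the transition state, an O1-H2 bond order of 0.28 and an S2-H2 bond order of 0.68. For the drawn double bond, the same structure has a C9-O7 bond order of 1.43. Counted as progress, on average the three forming and breaking bonds stand at 23% of their change in bond order. The saddle point is early. As for the stages, along the path the bonds change in one stage, and along the path O1-H2 and S2-H2 change together.

That leaves the direction of electron flow. In the orbitals, the gap from the HOMO of partner B to the LUMO of partner A at B3LYP-D3(BJ)/def2-SVP, 4.5 eV, is smaller than the gap from the HOMO of partner A to the LUMO of partner B at B3LYP-D3(BJ)/def2-SVP, 6.7 eV. In the charges, partner A has given up 0.03 e of charge at the transition state, and partner B has taken up 0.03 e of charge at the transition state.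

Now the energy. The level is PBE0-D3(BJ)/def2-TZVP//B3LYP-D3(BJ)/def2-SVP in the gas phase, the energies are given in electronic energy and a barrier is counted from the complex of the two partners, unless something else is named. The calculation gives a barrier of 3.2 kcal/mol in electronic energy above the complex of the two partners at PBE0-D3(BJ)/def2-TZVP//B3LYP-D3(BJ)/def2-SVP in the gas phase. The step ends with a reaction energy of -35.2 kcal/mol in electronic energy between the minima at the two ends of the path at PBE0-D3(BJ)/def2-TZVP//B3LYP-D3(BJ)/def2-SVP in the gas phase.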